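In `COc1ccc([C:8]2=[C:9](C(F)(F)F)[CH2:7][C:2](=[O:3])[CH2:6]2)cc1>>COc1ccc([C:8]([C:9](C(F)(F)F)=[CH2:7])=[CH2:6])cc1.[C-:2]#[O+:3]`, the bonds that have to go are C7-C2 and C6-C2: both break, and no bond forms between atoms that were apart. The reactant is a ketone built on a ring of five carbon atoms that holds one carbon-carbon double bond. The carbonyl carbon C2 carries O3 and is flanked by the two methylene carbons C7 and C6. C7 is joined to C9, C6 to C8, and C9 and C8 are the two ends of the ring double bond. C9 bears a trifluoromethyl group; C8 bears a phenyl ring with a methoxy group para to C8. With both ring bonds gone, C2 leaves with O3 as carbon monoxide, a two-atom molecule in which C2-O3 rises to a triple bond, with a formal negative charge on C2 and a formal positive charge on O3. In the same step C7-C9 rises to a double bond and C8-C6 rises to a double bond, while C9-C8 drops to a single bond. The ring is gone from the organic product, an open-chain diene in which C7 and C6 are now terminal methylene carbons.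

We have computed 32 reactions of this reaction's class ourselves and counted them into a card (the numbers of one class's reactions, counted together); as drawn, each of them is a cheletropic loss of carbon monoxide from a cyclic ketone to a diene; all of them start from a 3-cyclopentenone with a chloro, methoxycarbonyl, methyl, phenyl or trifluoromethyl group on one double-bond carbon and an aryl or hetaryl group on the other. From member to member of the card the group on the other double-bond carbon changes. At ωB97M-V/def2-TZVP//B3LYP-D3(BJ)/def2-SVP in the gas phase, all energies are electronic; a barrier counts from the minimum at the reactant end of the path. From 55.0 kcal/mol to 58.1 kcal/mol run the middle eight tenths of the card's barriers; the median of all is 57.3 kcal/mol. With each member left out in turn, the median of the others misses its barrier by 0.9 kcal/mol on the mean and comes within two kcal/mol for 81% of them. Without this reaction in the count the card's median, its estimate, is 57.3 kcal/mol. The calculation on this reaction itself puts the barrier at 57.3 kcal/mol. Among the card's barriers this one lies inside the span that holds eight of ten. The estimate meets the calculated barrier to the tenth; the card's mean error is 0.9 kcal/mol. Of the two breaking bonds the card counts, in each reaction, the shorter and the longer; at the saddle point, for the shorter breaking bond (C6-C2 here) the card's middle eight tenths run from 2.07 Å to 2.12 Å, the card's estimate is 2.08 Å, the calculated length 2.12 Å; for the longer breaking bond (C7-C2 here) the card's middle eight tenths run from 2.13 Å to 2.19 Å, the card's estimate is 2.16 Å, the calculated length 2.13 Å.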